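Look at the drawing first, `CCC(C)(C)[CH:3]=[O+:8][BH-:9](C)C>>CCC(C)(C)[CH2:3][O:8][B:9](C)C`, and see which groups sit on the reacting atoms. C3 carries one hydrogen and a quaternary carbon bearing two methyl groups and an ethyl group. O8 stands between C3 and B9 with a formal plus charge, and B9, with a formal minus charge, carries two methyl groups and H9. Which bonds must change? H9-C3 forms and B9-H9 breaks, and C3-O8 drops to a single bond. The step drawn here, read from left to right, is a hydride shift from boron to carbon in the Lewis adduct of a borane and a carbonyl compound.

What would you expect from these structures alone? The forecaster pictured H9 moving across a cyclic arrangement of B9, O8, C3 and H9. It reasoned that distorting the angles at boron and oxygen would raise the barrier. It argued that a strong carbon-hydrogen bond and a boron-oxygen bond would replace a boron-hydrogen bond and a carbon-oxygen pi bond, though in fact the boron-oxygen bond is already present in the adduct and only strengthens. It thought that releasing the charge separation would also help. The forecaster concluded that the step would face a real climb and would still run strongly downhill.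

So how high is the climb? First the convention: energies are given in electronic energy at ωB97M-V/def2-TZVP//B3LYP-D3(BJ)/def2-SVP in the gas phase and a barrier is counted from the reactant at its lowest located minimum, unless something else is named. On that footing the calculation arrives at a barrier of 12.3 kcal/mol at ωB97M-V/def2-TZVP//B3LYP-D3(BJ)/def2-SVP in the gas phase, in electronic energy, above the reactant at its lowest located minimum. The blind forecast of 14.0 kcal/mol for the barrier in electronic energy above the reactant at its lowest located minimum at ωB97M-V/def2-TZVP//B3LYP-D3(BJ)/def2-SVP in the gas phase came out 1.7 kcal/mol too high, which counts as a hit.

Now you can change the kind of energy, one term at a time. Zero-point energy comes in with a barrier of 11.6 kcal/mol at ωB97M-V/def2-TZVP//B3LYP-D3(BJ)/def2-SVP in the gas phase, in electronic energy with zero-point energy, above the reactant at its lowest located minimum. Enthalpy brings you to a barrier of 11.1 kcal/mol at ωB97M-V/def2-TZVP//B3LYP-D3(BJ)/def2-SVP in the gas phase, in enthalpy, above the reactant at its lowest located minimum. For free energy you have a barrier of 13.0 kcal/mol at ωB97M-V/def2-TZVP//B3LYP-D3(BJ)/def2-SVP in the gas phase, in free energy (harmonic, 1 atm), above the reactant at its lowest located minimum.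

What is the treatment of low modes after Grimme? Each vibration's entropy is placed between that of a harmonic oscillator and that of a free rotor, the softer the vibration the closer to the rotor, while zero-point energy and enthalpy stay harmonic. That treatment yields a barrier of 12.4 kcal/mol at ωB97M-V/def2-TZVP//B3LYP-D3(BJ)/def2-SVP in the gas phase, in free energy (low modes after Grimme, 1 atm), above the reactant at its lowest located minimum.

And the standard state? With the low modes treated after Grimme you get a barrier of 12.4 kcal/mol at ωB97M-V/def2-TZVP//B3LYP-D3(BJ)/def2-SVP in the gas phase, in free energy (low modes after Grimme, 1 M), above the reactant at its lowest located minimum.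

Now hold the geometries fixed and change the method. Keeping the structures of the saddle point and of the minima on both sides as B3LYP-D3(BJ)/def2-SVP gave them, the barrier in electronic energy above the reactant at its lowest located minimum in the gas phase is 12.9 kcal/mol at B3LYP-D3(BJ)/def2-SVP, 12.7 kcal/mol at B3LYP-D3(BJ)/6-31G(d), 12.7 kcal/mol at ωB97X-D/def2-SVP and 12.3 kcal/mol at ωB97M-V/def2-TZVP.

What does a surrounding continuum do to the climb? Take one model and two solvents. The barrier, counted from the reactant at its lowest located minimum, rises by 1.8 kcal/mol on the way from the gas phase into the SMD (solvation model based on density) continuum model of toluene, at B3LYP-D3(BJ)/def2-SVP, in electronic energy. The barrier, counted from the reactant at its lowest located minimum, rises by 3.4 kcal/mol on the way from the gas phase into the SMD (solvation model based on density) continuum model of acetonitrile, at B3LYP-D3(BJ)/def2-SVP, in electronic energy.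

Where does the step lead? The path has a -42.2 kcal/mol reaction energy at ωB97M-V/def2-TZVP//B3LYP-D3(BJ)/def2-SVP in the gas phase, in electronic energy, between the minima at the two ends of the path. As for the end point, the blind forecast of -30.0 kcal/mol for the reaction energy in electronic energy between the reactant and the product, each at its lowest located minimum at ωB97M-V/def2-TZVP//B3LYP-D3(BJ)/def2-SVP in the gas phase came out 13.7 kcal/mol too high.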